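How high is the barrier of this step, and how does that number depend on the kind of energy and on the starting point of the count?

In the reaction `[CH:1]#[N+:7][CH2-:9].FC(F)C[C:4]#[CH:8]>>FC(F)C[C:4]1=[CH:8][CH2:9][N:7]=[CH:1]1`, C4 of the alkyne carries the difluoroethyl group through its methylene and C8 carries hydrogen, while C1 of the other partner carries hydrogen and C9 is a methylene end with the formal negative charge, next to the positively charged N7. Two bonds form, C1-C4 and C9-C8. The product ring has five atoms: C1, C4, C8, C9 and N7.

As drawn, from left to right, this step is a 1,3-dipolar cycloaddition of a nitrile ylide to an alkyne.

From the structures one would expect a very reactive dipole. The forecaster reasoned that its frontier orbitals would lie high and, mistaking its nearly linear central nitrogen for a bent one, that this supposed bend would keep the distortion cost small. The forecaster thought the difluoroethyl group should nudge the barrier down as a mild inductive withdrawer. The forecaster expected a low barrier above the separated molecules in electronic energy. For the overall energy change, the forecaster reasoned that two pi bonds would give way to two sigma bonds and that the charge-separated dipole would be quenched. So the forecaster expected a strongly downhill step.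

The level is ωB97M-V/def2-TZVP//B3LYP-D3(BJ)/def2-SVP in the gas phase and the energies are given in electronic energy, unless something else is named; a barrier is counted from the separated molecules.

For the saddle point, the calculation gives a barrier of 8.1 kcal/mol in electronic energy above the separated molecules at ωB97M-V/def2-TZVP//B3LYP-D3(BJ)/def2-SVP in the gas phase. The blind forecast of 7.0 kcal/mol for the barrier in electronic energy above the separated molecules at ωB97M-V/def2-TZVP//B3LYP-D3(BJ)/def2-SVP in the gas phase came out 1.1 kcal/mol too low, which counts as a hit.

What happens to this figure once the vibrations enter? Zero-point energy brings a barrier of 9.2 kcal/mol in electronic energy with zero-point energy above the separated molecules at ωB97M-V/def2-TZVP//B3LYP-D3(BJ)/def2-SVP in the gas phase. Enthalpy comes next, with a barrier of 8.7 kcal/mol in enthalpy above the separated molecules at ωB97M-V/def2-TZVP//B3LYP-D3(BJ)/def2-SVP in the gas phase. The harmonic free energy then yields a barrier of 20.4 kcal/mol in free energy (harmonic, 1 atm) above the separated molecules at ωB97M-V/def2-TZVP//B3LYP-D3(BJ)/def2-SVP in the gas phase.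

The treatment of low modes after Grimme gives each vibration an entropy between that of a harmonic oscillator and that of a free rotor, closer to the rotor the softer the vibration, while zero-point energy and enthalpy stay harmonic. This treatment yields a barrier of 20.9 kcal/mol in free energy (low modes after Grimme, 1 atm) above the separated molecules at ωB97M-V/def2-TZVP//B3LYP-D3(BJ)/def2-SVP in the gas phase.

The standard state is the remaining choice among the kinds of energy. With the other standard state, the harmonic treatment stands at a barrier of 18.5 kcal/mol in free energy (harmonic, 1 M) above the separated molecules at ωB97M-V/def2-TZVP//B3LYP-D3(BJ)/def2-SVP in the gas phase. The treatment of low modes then stands at a barrier of 19.1 kcal/mol in free energy (low modes after Grimme, 1 M) above the separated molecules at ωB97M-V/def2-TZVP//B3LYP-D3(BJ)/def2-SVP in the gas phase.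

From where is the barrier counted? The two partners can also start as a complex, and this zero gives a barrier of 12.4 kcal/mol in electronic energy above the complex of the two partners at ωB97M-V/def2-TZVP//B3LYP-D3(BJ)/def2-SVP in the gas phase. In free energy, the same zero carries a barrier of 14.2 kcal/mol in free energy (low modes after Grimme, 1 M) above the complex of the two partners at ωB97M-V/def2-TZVP//B3LYP-D3(BJ)/def2-SVP in the gas phase.

Where does the step lead? The path ends with a reaction energy in electronic energy between the minima at the two ends of the path at ωB97M-V/def2-TZVP//B3LYP-D3(BJ)/def2-SVP in the gas phase that comes to -91.0 kcal/mol. The two sides have a reaction energy in electronic energy between the separate, relaxed molecules of the two sides at ωB97M-V/def2-TZVP//B3LYP-D3(BJ)/def2-SVP in the gas phase that comes to -95.8 kcal/mol. The blind forecast of -76.0 kcal/mol for the reaction energy in electronic energy between the separate, relaxed molecules of the two sides at ωB97M-V/def2-TZVP//B3LYP-D3(BJ)/def2-SVP in the gas phase came out 19.8 kcal/mol too high.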